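Begin with what the forecaster could see. You get the same view: the two structures, the bonds that change, the level, the medium and the question asked. What it could not see was any number from the calculation. Here is the reaction: `C1CC[CH:2]=[C:4]([CH:1]=[CH2:7])C1.N#C[C:8]#[CH:6]>>N#C[C:8]1=[CH:6][CH2:7][CH:1]=[C:4]2CCCC[C@H:2]21`. As drawn, from left to right, this step is a Diels-Alder reaction with an alkyne as the dienophile. Partner A is `[CH2:7]=[CH:1][C:4]1=[CH:2]CCCC1`, which bears C1, C2, C4 and C7, and partner B is `[CH:6]#[C:8]C#N`, which bears C6 and C8.

Read the drawing with me. C7 is the methylene end of the vinyl group on the ring of partner A, and C2 is the ring carbon at the opposite end of the diene. In partner B, C8 carries the cyano group and C6 carries a hydrogen. Which bonds must form? C7-C6 and C2-C8 are the two new bonds, and they close a new ring of six atoms.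

What would somebody reason from this alone? The forecaster reasoned that the cyano group would put the largest coefficient of the accepting orbital on C6. It judged that C7 should be the more nucleophilic end of partner A. It concluded that C7-C6 should form faster and be shorter at the transition state, and that C2-C8 should lag with the ring at one end and the cyano group at the other. How high would the climb be? The forecaster reasoned that an alkyne would be stiffer than an alkene and carry a somewhat higher barrier, and that a single cyano group would give some activation. And where would the saddle point lie? The forecaster expected a strongly exothermic step since two pi bonds would become two sigma bonds, so the transition state should lie on the early side with the forming bonds still long.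

Now open the calculation. The saddle point it locates carries a single imaginary frequency of 407i cm-1. Take the contact at the methylene end: the optimised structure has a C7-C6 distance of 2.06 Å at the transition state. The forecast of 2.18 Å for C7-C6 came out 0.12 Å too long, which counts as a hit. Now go to the ring end, where the same structure has a C2-C8 distance of 2.69 Å. The forecast of 2.45 Å for C2-C8 came out 0.24 Å too short. For scale, look at the finished bonds, with a C7-C6 distance of 1.50 Å at the product end of the path and a C2-C8 distance of 1.51 Å.

Next, a note on terms: charges are IAO charges and bond orders are Wiberg bond orders in the IAO basis, at B3LYP-D3(BJ)/def2-SVP. How far have the two new bonds come? The saddle point has a C7-C6 bond order of 0.41 at the transition state and a C2-C8 bond order of 0.16. C7-C6 has covered 39% of the way to its product bond order, and C2-C8 has covered 16% of the way to its product bond order. On average the two forming bonds stand at 27% of their change in bond order. The blind forecast that the transition state would be early holds: the saddle point is early. Along the path C2-C8 lags behind C7-C6, and the path has a single stage. What does the motion over the saddle point look like? Of the stretching of the two forming bonds in the imaginary mode, C7-C6 makes up 83%.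

What about the bonds already in the drawing? In the drawn product C1-C4 rises to a double bond, C7-C1 and C4-C2 each drop to a single bond, and C6-C8 drops to a double bond. At the saddle point you find a C1-C4 bond order of 1.29 at the transition state, a C7-C1 bond order of 1.49 and a C4-C2 bond order of 1.57. On partner B the calculation has a C6-C8 bond order of 2.35.

Charges need both ends of the path, so read them in pairs. Compare C7 with a charge of -0.30 e at the reactant end of the path with C7 with a charge of -0.25 e at the transition state. Across the new bond, compare C6 with a charge of -0.11 e at the reactant end of the path with C6 with a charge of -0.14 e at the transition state. Which orbital pair stands closer? The gap from the HOMO of partner B to the LUMO of partner A at B3LYP-D3(BJ)/def2-SVP, 8.0 eV, is larger than the gap from the HOMO of partner A to the LUMO of partner B at B3LYP-D3(BJ)/def2-SVP, 4.4 eV.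

Now for the energies. The level is M06-2X/def2-TZVP//B3LYP-D3(BJ)/def2-SVP in the gas phase, the energies are given in electronic energy and a barrier is counted from the separated molecules, unless something else is named. What does it cost to bring the partners into this shape, and what comes back from their contact? The 14.1 kcal/mol of electronic energy to distort partner A, the 10.9 kcal/mol of electronic energy to distort partner B and the electronic interaction energy of -15.4 kcal/mol between them add up to the barrier of 9.6 kcal/mol in electronic energy above the separated molecules at B3LYP-D3(BJ)/def2-SVP in the gas phase. Where does the whole step end? The calculation arrives at a reaction energy of -65.7 kcal/mol between the separate, relaxed molecules of the two sides, in electronic energy at M06-2X/def2-TZVP//B3LYP-D3(BJ)/def2-SVP in the gas phase. And the climb itself? The step faces a barrier that comes to 16.9 kcal/mol above the separated molecules, in electronic energy at M06-2X/def2-TZVP//B3LYP-D3(BJ)/def2-SVP in the gas phase. The blind forecast of 18.5 kcal/mol for the barrier in electronic energy above the separated molecules at M06-2X/def2-TZVP//B3LYP-D3(BJ)/def2-SVP in the gas phase came out 1.6 kcal/mol too high, which counts as a hit.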